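The question: what happens, bond by bond and in energy, along the path of the step `N#Cc1cccc(-[c:1]2[n:7][n:4][cH:2][n:8][n:6]2)c1.C[C:5]#[CH:3]>>C[C:5]1=[CH:3][C@@H:2]2[N:4]=[N:7][C@@:1]1(c1cccc(C#N)c1)[N:6]=[N:8]2`?

On the ring of `N#Cc1cccc(-[c:1]2[n:7][n:4][cH:2][n:8][n:6]2)c1`, C1 carries the aryl group with its cyano group, and C2 carries a hydrogen. C1 stands between N6 and N7, and C2 stands between N4 and N8. In `[CH:3]#[C:5]C`, C5 carries the methyl group and C3 carries a hydrogen. Two bonds form, C1-C5 and C2-C3. In the drawn adduct `C[C:5]1=[CH:3][C@H:2]2[N:8]=[N:6][C@:1]1(c1cccc(C#N)c1)[N:7]=[N:4]2`, N6-N8 and N7-N4 are double bonds, and C5-C3 is a double bond as well.

As drawn, from left to right, this step is a Diels-Alder reaction of an azine with an alkyne.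

The forecaster reasoned that C1-C5 and C2-C3 would form in one concerted passage with no intermediate. It expected C2 to be the more open and more electron-poor ring carbon. It also expected C3 at the alkyne terminus to carry the larger share of the donor orbital. C2-C3 should therefore run ahead of C1-C5, which would close later in the same descent. The forecaster judged the alkyne a poor partner even with its methyl group, and it thought the cyano group would help by lowering the accepting orbital of the ring. The forecaster concluded that these effects would fix its figure for the barrier. The forecaster expected a strongly exothermic step, and it reasoned that the transition state should be central.

Now the path. The setting, unless another is named: electronic energy, B3LYP-D3(BJ)/def2-SVP, the gas phase, with a barrier measured from the complex of the two partners. Charges are IAO charges and bond orders are Wiberg bond orders in the IAO basis.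

Where does the transition state lie? 38% of the stretch of the path in which the bonds change lies before the transition state. The bonds to look at there are C1-C5 and C2-C3: 38% into the stretch of the path in which the bonds change, the electronic energy at B3LYP-D3(BJ)/def2-SVP in the gas phase stands at 19.8 kcal/mol above the complex of the two partners; C1-C5 is 2.44 Å long (bond order 0.22), C2-C3 is 2.00 Å long (0.42). The blind forecast that the transition state would be central does not hold: early or late is judged here by the bond orders: on average the two forming bonds have come 31% of their way at the transition state (early under 40%, late over 60%), which makes it early; the place on the way, in per cent of the stretch, is a second measure.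

One figure for the climb to this point is a barrier that comes to 22.8 kcal/mol above the complex of the two partners, in electronic energy at ωB97M-V/def2-TZVP//B3LYP-D3(BJ)/def2-SVP in the gas phase. The path's own figure is a barrier that comes to 19.8 kcal/mol above the complex of the two partners, in electronic energy at B3LYP-D3(BJ)/def2-SVP in the gas phase. The blind forecast of 22.0 kcal/mol for the barrier in electronic energy above the complex of the two partners at B3LYP-D3(BJ)/def2-SVP in the gas phase proved 2.2 kcal/mol too high.

Do C1-C5 and C2-C3 change together or one after the other? At the transition state, C2-C3 is further along than C1-C5. C2-C3 has made half of its change by 44% of the stretch of the path in which the bonds change, and C1-C5 has made half of its change by 63% of that stretch. The blind forecast that C2-C3 would change before C1-C5 along the path holds: along the path C1-C5 lags behind C2-C3.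

The shape of the path: the forecast that the path would run in one stage holds: the path runs in one stage.

Then C1-C5 and C2-C3 are again the bonds to read: 96% into the stretch of the path in which the bonds change, the electronic energy at B3LYP-D3(BJ)/def2-SVP in the gas phase stands at 21.8 kcal/mol below the complex of the two partners; C1-C5 is 1.67 Å long (bond order 0.89), C2-C3 is 1.52 Å long (0.99). The point at 96% of that stretch is not the path's end: its energy stands 7.2 kcal/mol above the minimum at the product end of the path. The step has a -29.0 kcal/mol reaction energy between the minima at the two ends of the path, in electronic energy at B3LYP-D3(BJ)/def2-SVP in the gas phase.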